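The bonds to be made and broken are named by the atom labels of the reaction as drawn: `C[Se@:2](=[O:8])[C@:4]1(Cc2ccccc2)CC[CH2:6]1>>C[Se:2][OH:8].c1ccc(C[C:4]2=[CH:6]CC2)cc1`. The step drawn here, read from left to right, is a selenoxide syn elimination. H6-O8 forms, and H6-C6 and C4-Se2 break. The reactant is a selenoxide built on a four-membered carbon ring. Its selenium atom, Se2, carries a methyl group and the oxygen O8, and its third bond goes to the ring carbon C4. Besides Se2, C4 bears a benzyl group and two ring neighbours. One of these neighbours is C6, a methylene carbon, and H6 is one of its two hydrogens. H6 passes from C6 to O8, and Se2 leaves C4 with O8 still bonded to it. C6-C4 rises to a double bond. The selenium-oxygen bond is drawn double in the reactant and single in the product. Two products result. One is a small selenium compound in which Se2 holds the methyl group and a hydroxyl group made up of O8 and the former H6. The other is a cyclobutene with the benzyl group on C4 and one hydrogen on C6. A barrier is counted from the reactant at its lowest located minimum; every structure stays as optimised in the gas phase; a solvent model changes the energy alone; all barriers rest on electronic energies from B3LYP-D3(BJ)/def2-SVP. This step's barrier stands at 19.7 kcal/mol in the gas phase and at 23.0 kcal/mol in a conductor-like polarizable continuum model of acetonitrile; that makes a shift of +3.3 kcal/mol. Among the steps counted for the class, 134 in all, the same change of medium shifts the barrier by +2.1 kcal/mol in the median, and by +0.8 kcal/mol to +3.0 kcal/mol in eight of ten; this step belongs to those counted and lies above that span. When a further step of the class is taken up, the class's rule gives that step's barrier in the conductor-like model of acetonitrile as the one in the gas phase plus 2.1 kcal/mol, plus or minus 1.3 kcal/mol (so far does the span reach from its median); the margin tells how well the one medium's barrier can stand in for the other's, nothing on the continuum model's accuracy; with 1.3 kcal/mol of margin on 2.1 kcal/mol, eight cases of ten share the sign of the shift, while its size runs from +0.8 kcal/mol to +3.0 kcal/mol. Taking this step as the case, 19.7 kcal/mol plus 2.1 kcal/mol is 21.8 kcal/mol; the calculation in the conductor-like model of acetonitrile gives 23.0 kcal/mol; the two lie 1.2 kcal/mol apart, inside the margin; had nothing been added, 3.3 kcal/mol would lie between the two; a step past the span's end nearer the median may still be inside the margin, which goes by the longer side. B3LYP-D3(BJ)/def2-SVP puts this step's gas-phase barrier too low: on the same geometries ωB97M-V/def2-TZVP gives 27.4 kcal/mol.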